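I start where the forecaster started. What could it see? The structures, the bonds that change, the level, the medium and the question. What could it not see? Any number from the calculation. I take the same drawing: `Fc1cc(F)c[n:3]c1.C[C:5](=[O:9])[O:6][OH:7]>>Fc1cc(F)c[n+:3]([O-:7])c1.C[C:5]([OH:9])=[O:6]`. The step drawn here, read from left to right, is an oxidation of a pyridine at nitrogen to its N-oxide by a peracid. Partner A is `Fc1c[n:3]cc(F)c1`, which bears N3, and partner B is `C[C:5](=[O:9])[O:6][OH:7]`, which bears C5, O6, O7, H7 and O9.

I read the bonds off the two sides. N3-O7 forms. H7-O9 forms. O7-H7 breaks. O7-O6 breaks. That makes two bonds that form and two that break. Two fluorine atoms sit on the ring of partner A, both meta to N3.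

Now I follow the forecaster. It pictured the nitrogen lone pair attacking O7 along the axis of the oxygen-oxygen bond. It reasoned that the fluorines would make that lone pair less available than in a plain pyridine. The forecaster concluded that N3 would have to approach O7 closer and that the oxygen-oxygen bond would have to stretch further. The forecaster reasoned that this would push the barrier up. It assumed an entropy cost for bringing two molecules together. The forecaster expected no solvent to ease the charge that develops. From these costs it guessed a figure for the barrier. It expected O7-O6 to be stretched past its normal length and short of rupture. It expected a shorter H7-O9 distance than in the reactant and a proton still largely on O7. The forecaster judged that the geometry would be central between reactant and product.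

I turn to the calculation and commit to one item at a time. Take the peroxide link. Partner B brings an O7-O6 distance of 1.43 Å at the reactant end of the path. Next comes an O7-O6 distance of 1.92 Å at the transition state. The forecast of 1.90 Å for O7-O6 is 0.02 Å shorter than the calculated value and counts as a hit.

An O7-H7 distance of 1.00 Å at the reactant end of the path is where the proton begins. The optimised structure has an H7-O9 distance of 1.54 Å at the transition state. The forecast of 1.55 Å for H7-O9 is 0.01 Å longer than the calculated value and counts as a hit.

I check the other contacts of the saddle region too. The nitrogen contact comes to an N3-O7 distance of 1.77 Å. On the proton, O7-H7 at the transition state, 1.03 Å, is shorter than H7-O9, 1.54 Å.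

How far has each bond come? I need a measure for that. Bond orders are Wiberg bond orders in the IAO basis and charges are IAO charges, at B3LYP-D3(BJ)/def2-SVP. For the two bonds that form, the bond order of N3-O7 at the transition state, 0.52, is larger than that of H7-O9, 0.20. For the two that break, the bond order of O7-H7 at the transition state, 0.66, is larger than that of O7-O6, 0.43. I go on to the way covered. N3-O7 has covered 40% of the way to its product bond order at the transition state. H7-O9 has covered 28% of the way to its product bond order. On the breaking side, O7-H7 has covered 9% of the way to its product bond order, and O7-O6 has covered 56% of the way to its product bond order. The four forming and breaking bonds have made 33% of their change in bond order on average. The blind forecast that the transition state would be central does not hold: the saddle point is early. And the path itself? The path runs in one stage.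

The drawing also has something to say at the carboxyl end. C5-O9 drops to a single bond, and O6-C5 rises to a double bond. The computed structure there shows an O6-C5 bond order of 1.39 at the transition state and a C5-O9 bond order of 1.51.

Which way does charge move? Partner A has given up 0.44 e of charge at the transition state, and partner B has taken up 0.44 e of charge at the transition state. I look at single atoms next. N3 carries a charge of -0.22 e on N3 at the reactant end of the path, then a charge of 0.00 e on N3 at the transition state. O6 carries a charge of -0.18 e on O6 at the reactant end of the path, then a charge of -0.40 e on O6 at the transition state. I also want the frontier orbitals. The gap from the HOMO of partner A to the LUMO of partner B at B3LYP-D3(BJ)/def2-SVP, 7.0 eV, is larger than the gap from the HOMO of partner B to the LUMO of partner A at B3LYP-D3(BJ)/def2-SVP, 6.4 eV.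

I am ready for the energies: energies are given in free energy (low modes after Grimme, 1 M) at B3LYP-D3(BJ)/def2-TZVP//B3LYP-D3(BJ)/def2-SVP in the gas phase and a barrier is counted from the separated molecules, unless something else is named. Computed over the whole step, the balance is a -21.8 kcal/mol reaction energy at B3LYP-D3(BJ)/def2-TZVP//B3LYP-D3(BJ)/def2-SVP in the gas phase, in free energy (low modes after Grimme, 1 M), between the separate, relaxed molecules of the two sides. What does each partner pay on the way? In the calculation, the electronic distortion energy of partner B at B3LYP-D3(BJ)/def2-SVP in the gas phase, 35.4 kcal/mol, is larger than that of partner A, 1.2 kcal/mol. The 1.2 kcal/mol of electronic energy to distort partner A, the 35.4 kcal/mol of electronic energy to distort partner B and the electronic interaction energy of -20.5 kcal/mol between them add up to the barrier of 16.1 kcal/mol in electronic energy above the separated molecules at B3LYP-D3(BJ)/def2-SVP in the gas phase. One figure remains for me to read. The calculation gives a barrier of 27.3 kcal/mol at B3LYP-D3(BJ)/def2-TZVP//B3LYP-D3(BJ)/def2-SVP in the gas phase, in free energy (low modes after Grimme, 1 M), above the separated molecules. The blind forecast of 28.0 kcal/mol for the barrier in free energy (low modes after Grimme, 1 M) above the separated molecules at B3LYP-D3(BJ)/def2-TZVP//B3LYP-D3(BJ)/def2-SVP in the gas phase lies 0.7 kcal/mol over the calculated value and counts as a hit.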